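We begin with what stays put: every bond in the starting form survives into the final form, both ring systems keep their atoms, and one single bond turns. On one side of the board we draw case A, `c1cc([n:7][c:4]2c1cc(Cl)[cH:8][c:10]2-[n:5]1[c:3](nn[c:1]1[CH3:9])[S:6]CC(=O)Nc1ccc(S(N)(=O)=O)cc1Cl)C`, and beside it case B, `[S:13](CC(=O)Nc1c(cc(cc1)C)Cl)[c:20]1[n:15](-[c:16]2[cH:18]ccc3ccc[cH:11][c:17]32)[c:12]([CH3:19])nn1`. In each the step is the passage of two joined aromatic rings through one plane. In both drawings a nitrogen of a triazole ring is bonded to a carbon of a pair of fused six-membered rings, and the triazole carries a methyl group on one flank and a sulfur chain ending in an amide on the other. The neural network potential OrbMol v2 supplied the coordinates and energies. Now we walk around each axis. Next to the axis of case A, C4 belongs to a fused ring, C8 bears a hydrogen, C1 bears a methyl group and C3 bears a sulfur substituent. Next to the axis of case B, C12 bears a methyl group, C20 bears a sulfur substituent, C18 bears a hydrogen and C17 belongs to a fused ring. Those are the same kinds of neighbour, and the difference at the moving part lies in how they pair up. Which group faces which neighbour as the rings pass? In the flat form of case A C1 lines up with C8, and C3 with C4. In the flat form of case B C20 lines up with C18, and C12 with C17. The fused side differs as well: C4 is bonded to the ring nitrogen N7, which carries no hydrogen, whereas C17 is bonded to a ring carbon carrying H11. These molecules differ in more than the groups next to the axis. Case A has a chlorine on the carbon bonded to C8, a methyl on the ring holding N7, and a sulfonamide and a chlorine on its far benzene ring; case B keeps its chlorine and methyl on the far benzene ring alone.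

We take the energies in the order of the drawings. Gas-phase electronic energy is meant, measured from the first minimum. On that scale we write down a barrier of 23.2 kcal/mol for case A. A single starting conformer stands behind each barrier. The step of case A ends 3.0 kcal/mol above its start. Beside it goes a return barrier of case A of 20.2 kcal/mol. Next we follow the geometry along the path. The twist of one ring against the other of case A goes from about 80° in the starting form to 5° at the top of the barrier and to about 70° in the final form. The torsion angle C1-N5-C10-C4 of case A measures -179° at the top of the barrier. N5-C10 of case A is 1.42 Å in the starting form, 1.44 Å at the top of the barrier and 1.42 Å in the final form. The angle N5-C10-C8 of case A moves from 121° through 119° at the top of the barrier to 120°. Which atoms come nearest on each edge? At the top of the barrier, where C1 of case A meets C8, H9···H8 is down to 1.88 Å. Where C3 of case A passes C4, the nearest approach is S6···N7 at 2.59 Å.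

We move across the board to the fused pair made of carbon alone, and there we write a saddle point 31.6 kcal/mol above the start for case B. The end of case B lies at 0.5 kcal/mol against the start, which counts as level. We repeat the same walk along the path. At the top of the barrier the angle between the two ring planes of case B comes to 10°; it is about 80° in the starting form and about 80° in the final form. At the top of the barrier the torsion angle C20-N15-C16-C17 of case B comes to 166°. N15-C16 of case B moves from 1.43 Å through 1.45 Å at the top of the barrier to 1.43 Å. The angle N15-C16-C18 of case B is 120° in the starting form, 117° at the top of the barrier and 120° in the final form. Which atoms come nearest this time? At the top of the barrier, where C20 of case B meets C18, S13···H18 is down to 2.19 Å. On the edge where C12 of case B faces C17, the closest contact at the top of the barrier is H19···H11 at 1.86 Å. A single way over the top was located per molecule, and more may exist. We draw a box around each barrier on the board. The potential was built to copy ωB97M-V in def2-TZVPD. Which case pays the dearer passage? From case A to case B the barrier goes up by 8.4 kcal/mol.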